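In `N[C:8](=[O:3])[C:5](O)=[CH2:6]>>N[C:8]1=[C:5](O)[CH2:6][O:3]1`, C6-O3 has to be made, while C5-C6, C8-C5 and C8-O3 have to change their order. The bonds that change in this step: a carbon-oxygen bond forms, a carbon-carbon single bond becomes a double bond, a carbon-carbon double bond becomes a single bond and a carbon-oxygen double bond becomes a single bond; the members of its class, steps that start from one molecule, drawn from a public data set and recomputed here, share this pattern. The class takes in which changing bonds share an atom and leaves out all else in a structure; in size the members go up to 9 non-hydrogen atoms. The reactant is a single open-chain molecule, a primary amide of six non-hydrogen atoms with no formal charge. Its carbonyl carbon C8 carries the amino group, the doubly bonded oxygen O3 and the neighbouring carbon C5. C5 carries a hydroxyl group and is doubly bonded to C6, a methylene end with two hydrogens. Among the non-hydrogen atoms, O3 has C8 as its sole partner and C6 has C5 as its sole partner. The chain O3, C8, C5, C6 places its two ends three bonds apart, and these two ends are the atoms that become joined. C6-O3 forms and closes a four-membered ring of three carbons and one oxygen. C5-C6 drops to a single bond, C8-C5 rises to a double bond inside that ring, and C8-O3 drops to a single bond. In the product, O3 is a ring oxygen with two single bonds, C6 is a ring methylene between C5 and O3, C5 bears the hydroxyl group on the ring double bond, and C8 bears the amino group and O3 on the same double bond. Geometries from B3LYP-D3(BJ)/def2-SVP; on them electronic energies in the gas phase, barriers from the minimum at the reactant end of the path. 68.1 kcal/mol at B3LYP-D3(BJ)/def2-SVP, 67.4 kcal/mol at ωB97M-V/def2-TZVP: this step's barrier moves by -0.7 kcal/mol between the two. That move has a median of -2.1 kcal/mol in its class (123 steps computed alike) and runs from -4.3 kcal/mol to -0.6 kcal/mol in eight of ten: this step lies inside that span. Here the allowance outweighs the class's median move, -2.1 kcal/mol; for a next step of this class computed alike, add the class's median to its barrier at B3LYP-D3(BJ)/def2-SVP and allow 2.2 kcal/mol either way for the barrier at ωB97M-V/def2-TZVP: of the steps counted, eight of ten or more bear that out. Taken as it is, this step's barrier at B3LYP-D3(BJ)/def2-SVP misses the one at ωB97M-V/def2-TZVP by 0.7 kcal/mol; with the median added it reads 66.0 kcal/mol and misses by 1.4 kcal/mol: within the allowance; on this step the median added makes the miss larger, not smaller. This step is one of the 123 steps counted.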